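A discussion of this case can start from the drawing alone: `[CH:5]#[CH:7].C1COC([S:8][OH:6])O1>>C1COC([S@:8]([CH:7]=[CH2:5])=[O:6])O1`. The sulfur-bearing partner, `[OH:6][S:8]C1OCCO1`, holds a saturated ring of five atoms, two of them oxygen. S8 sits on the ring carbon that stands between those two oxygens, and this carbon also bears one hydrogen. The other neighbour of S8 is O6, and O6 carries H6. The second partner, `[CH:5]#[CH:7]`, has no substituent at all: C5 and C7 are joined by a triple bond, and each of them carries one hydrogen.

On the right of the drawing, `C1COC([S@:8]([CH:7]=[CH2:5])=[O:6])O1` keeps the ring and its carbon on S8. O6 is drawn doubly bonded to S8, C7 is bonded to S8, and the former H6 stands on C5 beside the hydrogen that C5 already had. C5-C7 is drawn double there. Five named atoms take part: C5, C7, S8, O6 and H6. Two bonds form, C5-H6 and C7-S8, and one breaks, O6-H6. The ring atoms are drawn alike on both sides.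

The step drawn here, read from left to right, is a syn addition of a sulfenic acid to an alkyne over five centres, giving the vinyl sulfoxide.

What follows is electronic energy at B3LYP-D3(BJ)/def2-SVP in the gas phase, with each barrier counted from the complex of the two partners, wherever nothing else is named. Charges are IAO charges and bond orders are Wiberg bond orders in the IAO basis.

The bonds to look at are those around H6 and the one between C7 and S8: 24% of the way along the stretch of the path in which the bonds change, the electronic energy at B3LYP-D3(BJ)/def2-SVP in the gas phase lies 9.5 kcal/mol above the complex of the two partners; C5-H6 measures 1.79 Å (bond order 0.11), C7-S8 measures 2.56 Å (0.16), O6-H6 measures 1.00 Å (0.75).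

Which point of the path holds the transition state? The transition state comes at 50% of the stretch of the path in which the bonds change. How high does that transition state stand? The computed climb comes out as a barrier of 14.5 kcal/mol at B3LYP-D3(BJ)/def2-SVP in the gas phase, in electronic energy, above the complex of the two partners. Beside it stands a barrier of 18.4 kcal/mol at ωB97M-V/def2-TZVP//B3LYP-D3(BJ)/def2-SVP in the gas phase, in electronic energy, above the complex of the two partners.

And how far have the forming and breaking bonds come at the transition state? The three forming and breaking bonds have made 38% of their change in bond order at the transition state, on average: by that measure (under 40% early, over 60% late) it is early; where it lies on the way, in per cent of the stretch, is another measure. Along the path the bonds change in one stage.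

Then H6 and S8 are the atoms to look at again: 98% of the way along the stretch of the path in which the bonds change, the electronic energy at B3LYP-D3(BJ)/def2-SVP in the gas phase lies 14.6 kcal/mol below the complex of the two partners; C5-H6 measures 1.10 Å (bond order 0.89), C7-S8 measures 1.96 Å (0.80), O6-H6 measures 1.97 Å (0.05).

The point at 98% of that stretch is not the path's end: its energy stands 6.3 kcal/mol above the minimum at the product end of the path. The calculation gives a reaction energy of -20.9 kcal/mol at B3LYP-D3(BJ)/def2-SVP in the gas phase, in electronic energy, between the minima at the two ends of the path.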